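The bonds to be made and broken come straight from the drawing: `N#Cc1ccc([C:8]2=[CH:1][CH2:2][CH2:7]2)cc1>>N#Cc1ccc([C:8]([CH:1]=[CH2:2])=[CH2:7])cc1`. C2-C7 has to break, and it is the one bond in the scheme that goes outright. No bond forms between atoms that are unbonded in the reactant. The other three changes are changes of order: C2-C1 rises to a double bond, C8-C7 rises to a double bond, and C1-C8 drops to a single bond.

Now the starting material, read the way I read any substrate. `N#Cc1ccc([C:8]2=[CH:1][CH2:2][CH2:7]2)cc1` is an aryl ring with a cyano group on one carbon and, on the carbon opposite, a four-membered carbon ring. Go round that four-membered ring: C8 carries the aryl ring and is double-bonded to C1, C1 carries one hydrogen, and C2 and C7 are methylene carbons, with C7 closing back onto C8.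

Then the bookkeeping. With C2-C7 gone, C2 is left bonded to C1 alone and C7 to C8 alone, and each of these two carbons needs a double bond to make up its valence. C8 has three neighbours, so it carries one double bond, and in the product that one runs to C7. C1 now has its double bond to C2. No hydrogen changes its carbon: C1 keeps its one, and C2 and C7 keep two each. The aryl ring and the cyano group come through as drawn. The product `[CH2:2]=[CH:1][C:8](=[CH2:7])c1ccc(C#N)cc1` is a diene: the open chain C7, C8, C1, C2 has a double bond at each end, and the aryl ring stands on C8. Reactant and product are isomers, so this is one molecule reorganising, with no partner involved. The question left is how high the barrier for this ring opening stands.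

No structure was relaxed in a solvent: each number there rests on single points at the gas-phase geometries and is set against the gas phase; energies are electronic, at B3LYP-D3(BJ)/def2-SVP, the barrier counted from the minimum at the reactant end of the path; 0.5 kcal/mol or less counts as about the same. The path in question runs from the closed ring of `N#Cc1ccc([C:8]2=[CH:1][CH2:2][CH2:7]2)cc1` to the open chain of `[CH2:2]=[CH:1][C:8](=[CH2:7])c1ccc(C#N)cc1`. The calculation gives this ring opening a barrier of 35.4 kcal/mol in the gas phase. With the conductor-like model, acetonitrile lowers the barrier by 0.1 kcal/mol; toluene leaves it unchanged to the tenth of a kcal/mol: both count as about the same as in the gas phase. C2-C7 is the bond that breaks along this path. With SMD, acetonitrile raises the barrier by 0.9 kcal/mol; toluene raises it by 1.1 kcal/mol. The two continuum models part most for toluene: SMD gives a barrier 1.1 kcal/mol higher than the conductor-like model. Charges are IAO charges. The labelled atoms are C8, which bears the aryl ring, C1, C2 and C7: C2-C7 breaks, C2-C1 and C8-C7 rise to double bonds, and C1-C8 drops to a single bond. Signs aside, the labelled atoms bear about as much charge at the transition state as at the reactant end of the path. In every 100 steps computed alike whose labelled atoms bear about as much charge, signs aside, at the transition state, acetonitrile in the conductor-like model lowers the barrier in 54, raises it in 13 and leaves it about the same in 33: this step belongs to the 33 with about the same barrier; in SMD acetonitrile raises this step's barrier.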